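`CCS/[CH:3]=[CH:4]/[CH:7]=[CH2:9].C[C:8]#[C:2]C#N>>CCS[C@H:3]1[CH:4]=[CH:7][CH2:9][C:2](C#N)=[C:8]1C`

`CC(=O)O/[CH:3]=[CH:4]/[CH:7]=[CH2:9].C[C:8]#[C:2]C#N>>CC(=O)O[C@@H:3]1[CH:4]=[CH:7][CH2:9][C:2](C#N)=[C:8]1C`

Each of the two reactions drawn here, read from left to right, is a Diels-Alder reaction with an alkyne as the dienophile.

The single change between the two structures is the group on C3: an ethylthio group, bound through sulfur, in the ethylthio member, and an acetoxy group, bound through oxygen, in the acetoxy member. That group stands on an atom that gains a bond. Each member pairs a diene with the same alkyne. The diene is an open chain of four carbons, C3, C4, C7 and C9, with double bonds C4-C3 and C9-C7; C3 bears the changed group and a hydrogen, and C9 is a methylene end. The alkyne has its triple bond between C2 and C8, with a cyano group on C2 and a methyl group on C8. In both members two bonds form, C9-C2 and C3-C8, and no bond breaks. C4-C3 and C9-C7 each drop to a single bond, C7-C4 rises to a double bond, and C2-C8 drops to a double bond. Each product holds a ring of six carbons, C3, C4, C7, C9, C2 and C8, with its double bonds at C7-C4 and C2-C8. In it, C3 carries the ethylthio or acetoxy group next to the methyl-bearing C8, C2 keeps the cyano group, and C9 is a ring methylene.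

A gap is called only where it is larger than 1.0 kcal/mol; every barrier below is an electronic energy at B3LYP-D3(BJ)/def2-SVP; a barrier means, for both members, the height above the separated molecules; one set of geometries, from the gas phase, serves both media.

In the gas phase, the ethylthio member has a barrier of 17.5 kcal/mol and the acetoxy member one of 15.9 kcal/mol: the acetoxy member has the lower barrier, by 1.6 kcal/mol.

The barriers in a conductor-like polarizable continuum model of acetonitrile are 17.9 kcal/mol for the ethylthio member and 16.3 kcal/mol for the acetoxy member; the acetoxy member's is the lower by 1.6 kcal/mol.

Between the gas phase and the conductor-like model of acetonitrile the two barriers move by +0.4 kcal/mol (the ethylthio member) and +0.4 kcal/mol (the acetoxy member): taken as the acetoxy member's barrier less the ethylthio member's, the gap is -1.6 kcal/mol before the change and after, the same to the tenth.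

Over 89 counted pairs, made of 121 reactions of this class, 0.9 kcal/mol is the median size of a barrier's move and 0.4 kcal/mol that of a gap's; eight of ten gaps move by 0.9 kcal/mol or less; counted over the 55 pairs whose gap is called in the gas phase: the same order in the conductor-like model of acetonitrile in 51, the other order in none, too close to call in 4; this pair is one of those counted.

For a further pair of this class, the gap in the gas phase carries over to the conductor-like model of acetonitrile as it is, within 0.9 kcal/mol in eight cases of ten; a single barrier is another matter: its median move, 0.9 kcal/mol, is at least twice the gap's, 0.4 kcal/mol; these numbers leave aside how near the continuum model comes to the truth.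

This pair's own move of the gap, 0.0 kcal/mol, lies within the 0.9 kcal/mol that covers eight cases of ten; the pair's order holds: the acetoxy member has the lower barrier in the gas phase and in the conductor-like model of acetonitrile.

How often such an estimate holds was counted on some computed cases of the class; for further cases it may hold less often.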